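The phenoxy member: `C[C:7]#[N+:8][CH2-:9].C[C:5](Oc1ccccc1)=[CH2:4]>>C[C:7]1=[N:8][CH2:9][CH2:4][C@:5]1(C)Oc1ccccc1`

The cyanomethyl member: `C[C:7]#[N+:8][CH2-:9].C[C:5](CC#N)=[CH2:4]>>C[C:7]1=[N:8][CH2:9][CH2:4][C@@:5]1(C)CC#N`

Taken from left to right as drawn, each of the two reactions is a 1,3-dipolar cycloaddition of a nitrile ylide to an alkene.

In both reactions the left-hand side holds the same nitrile ylide: a chain of C7, N8 and C9, with a methyl group on C7, a triple bond from C7 to N8, a formal positive charge on N8 and a formal negative charge on the methylene end C9. Its partner in both is an alkene whose methylene end C4 is doubly bonded to C5, and C5 bears a methyl group and one other group. The right-hand side of each reaction is a single molecule built on a five-membered ring of C7, N8, C9, C4 and C5. Two bonds form, C7-C5 and C9-C4, and they close that ring. C5-C4 drops to a single bond. The carbon-nitrogen triple bond appears as a double bond on the right-hand side, and the two formal charges are gone. No bond between labelled atoms is lost.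

The one group that differs sits on C5, on both sides of each reaction. In the phenoxy member it is bonded to C5 through its oxygen atom. In the cyanomethyl member a methylene carbon is bonded to C5, and the cyano group stands on that carbon, next to C5.

The structures of reactants and products were optimised once, at B3LYP-D3(BJ)/def2-SVP, and both levels use them; which member has the lower, that is the more negative, reaction energy is said only for differences above 1.0 kcal/mol; either member's reaction energy is a difference between the separate, relaxed molecules of the two sides: right-hand side less left-hand side; only the level changes; the reaction energies stay electronic and in the gas phase.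

For the reaction energy at B3LYP-D3(BJ)/def2-SVP the calculation returns -68.6 kcal/mol for the phenoxy member and -70.4 kcal/mol for the cyanomethyl member, so that the cyanomethyl member lies 1.8 kcal/mol lower.

The reaction energies at B3LYP-D3(BJ)/def2-TZVP are -63.3 kcal/mol (the phenoxy member) and -65.6 kcal/mol (the cyanomethyl member): the cyanomethyl member is lower in reaction energy by 2.3 kcal/mol.

The cyanomethyl member's reaction energy less the phenoxy member's equals the energy of an exchange on paper, in which the cyanomethyl member's reaction runs forwards and the phenoxy member's backwards.

The step from B3LYP-D3(BJ)/def2-SVP to B3LYP-D3(BJ)/def2-TZVP changes the reaction energy of the phenoxy member by +5.3 kcal/mol and that of the cyanomethyl member by +4.8 kcal/mol; with its sign, the difference is -1.8 kcal/mol before and -2.3 kcal/mol after the change, 0.5 kcal/mol apart.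

Within the class (328 counted pairs from 315 reactions), a pair's difference changes by a median of 0.5 kcal/mol, against 5.0 kcal/mol for a reaction energy alone, both as sizes; in eight pairs out of ten the change is 1.1 kcal/mol or less; of 225 pairs with a lower member at B3LYP-D3(BJ)/def2-SVP, that member is still the lower at B3LYP-D3(BJ)/def2-TZVP in 195, the other one in none, and the call is too close in 30; this pair is one of the pairs counted for the class.

Looking ahead to the next pair of this class, carry the difference at B3LYP-D3(BJ)/def2-SVP over unchanged; eight times out of ten the difference at B3LYP-D3(BJ)/def2-TZVP lies within 1.1 kcal/mol of that; of the 225 ranked pairs the ranking survives in 195; for a single reaction energy the median shift is 5.0 kcal/mol: at least twice a difference's 0.5 kcal/mol; whether either level is right in itself, these counts do not say.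

In this pair the difference changes by 0.5 kcal/mol, within the rule's 1.1 kcal/mol; and the cyanomethyl member keeps the lower reaction energy from B3LYP-D3(BJ)/def2-SVP to B3LYP-D3(BJ)/def2-TZVP.

How often such an estimate holds was counted on some computed cases of the class; for further cases it may hold less often.

With the geometries unchanged, a better level, ωB97M-V/def2-TZVP, gives reaction energies of -74.8 kcal/mol for the phenoxy member and -77.3 kcal/mol for the cyanomethyl member.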